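`O=c1o[cH:3][cH:5][cH:1][cH:7]1.CC(C)(C)[C:6]#[CH:2]>>CC(C)(C)[C:6]1=[CH:2][C@@H:3]2OC(=O)[C@H:7]1[CH:1]=[CH:5]2`

`O=c1o[cH:3][cH:5][cH:1][cH:7]1.[CH:6]#[CH:2]>>O=C1O[C@H:3]2[CH:5]=[CH:1][C@@H:7]1[CH:6]=[CH:2]2`

Read from left to right, both reactions drawn here are of one class: each is a Diels-Alder reaction of a 2-pyrone with an alkyne.

Both reactions start from the same pyrone, a six-membered ring of five carbon atoms and one oxygen atom. From the ring oxygen the ring runs through C3, C5, C1 and C7 to the carbonyl carbon, which closes it back to that oxygen. As drawn, the diene of this ring spans C3 to C7, with C5-C3 and C7-C1 as its double bonds. The partner in each reaction is an alkyne with the triple bond C6-C2. In both reactions two bonds form, C7-C6 and C3-C2, and no bond breaks. C5-C3 and C7-C1 drop to a single bond, and C1-C5 rises to a double bond. C6-C2 is a double bond in the product. One group is changed, the group on C6: a tert-butyl group in the tert-butyl member, a hydrogen atom in the hydrogen member. C2 bears a hydrogen atom in both. The changed group thus stands directly on a reacting atom, one that gains a bond. Each product is a bicycle with C3 and C7 as bridgeheads, joined by three bridges of two atoms each: C5 and C1, C2 and C6, and the ring oxygen with the carbonyl carbon.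

No lower barrier is named where the two lie within 1.0 kcal/mol; the zero of both barriers is the separated molecules; all barriers here come from one level, B3LYP-D3(BJ)/def2-SVP, in the gas phase; both kinds of energy are computed on one set of geometries, optimised at B3LYP-D3(BJ)/def2-SVP, with the harmonic frequencies from there; a free energy here means 298.15 K and an ideal gas at 1 atm for every molecule; two freely moving molecules have become one body at the saddle point, which trades translation and rotation for vibration, and the free energy counts this trade where the electronic energy does not. In electronic energy the calculation gives 19.2 kcal/mol for the tert-butyl member and 19.6 kcal/mol for the hydrogen member: 0.4 kcal/mol apart, and so too close to call. For the tert-butyl member the barrier in free energy is 32.7 kcal/mol, for the hydrogen member it is 31.1 kcal/mol; the hydrogen member's is the lower by 1.6 kcal/mol. The tert-butyl member's barrier moves by +13.5 kcal/mol from electronic energy to free energy, the hydrogen member's by +11.5 kcal/mol; the gap, the hydrogen member's barrier less the tert-butyl member's, goes from +0.4 kcal/mol to -1.6 kcal/mol: a move of 2.0 kcal/mol. Among 533 counted pairs that 315 reactions of the class form, barriers move by 13.3 kcal/mol in the median, gaps by 0.6 kcal/mol, each taken without its sign; in eight of ten pairs the gap moves by 1.9 kcal/mol at most; where the gap is called in electronic energy, in 344 pairs, the order holds in free energy in 265, turns in 4 and is too close to call in 75; this pair is one of those counted. Should a further pair of this class come up, the gap in electronic energy stands for the gap in free energy, give or take 1.9 kcal/mol in eight cases of ten; against a gap's 0.6 kcal/mol, a barrier's own median move is 13.3 kcal/mol: twice as much or more; these numbers leave aside how near the harmonic treatment comes to the truth. The gap of this pair moves by 2.0 kcal/mol, which lies beyond the 1.9 kcal/mol that covers eight cases of ten; the order of the two is too close to call in electronic energy and called in free energy, with the hydrogen member the lower.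

How often such an estimate holds was counted on some computed cases of the class; for further cases it may hold less often.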